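Exam question: follow the step `C[C@@H:6]1[C:3](=O)[CH:5]=[C:7]1C=O>>C/[CH:6]=[C:7](/C=O)[CH:5]=[C:3]=O` along its reaction path and state its barrier and its reaction energy.

Answer: the reactant is a four-membered ring, and all four ring atoms are reacting atoms. C3 is the ring carbonyl carbon, with its oxygen double-bonded to it, and its neighbours in the ring are C5 and C6. C6 is a stereocentre that carries the methyl group and one hydrogen. C5 carries one hydrogen. C7 carries the formyl group, and a double bond joins it to C5 in the ring as drawn. C6 and C7 are joined by a single bond. The formyl group on C7 and the methyl group on C6 stand on neighbouring ring atoms, and the ring carbonyl at C3 stands next to both C5 and C6.

On the right of the arrow there is no ring: C3-C6 breaks, and a chain runs from the methyl group through C6, C7 and C5 to C3, which ends it with its oxygen. The formyl group remains on C7. In the drawing, C3-C5 rises to a double bond, C7-C6 rises to a double bond, and C5-C7 drops to a single bond.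

The step drawn here, read from left to right, is an electrocyclic ring opening of a cyclobutenone to a vinylketene.

Energies and bond orders come next, and two conventions go with them. The level is B3LYP-D3(BJ)/def2-SVP in the gas phase, the energies are given in electronic energy and a barrier is counted from the minimum at the reactant end of the path, unless something else is named. By bond order is meant the Wiberg bond order in the IAO basis.

The bond to watch is C3-C6, the ring bond between the carbonyl carbon and the carbon with the methyl group. At 28% of the stretch of the path in which the bonds change, the electronic energy at B3LYP-D3(BJ)/def2-SVP in the gas phase is 21.8 kcal/mol above the minimum at the reactant end of the path, with C3-C6 at 1.87 Å (bond order 0.70).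

Which point marks the middle of the change in C3-C6? C3-C6 reaches half of its change at 48% of the stretch of the path in which the bonds change.

Where does the transition state lie? The transition state lies at 54% of that stretch.

How high is the barrier there? The calculation gives a 28.7 kcal/mol barrier above the minimum at the reactant end of the path, in electronic energy at B3LYP-D3(BJ)/def2-SVP in the gas phase. Beside it stands a 31.9 kcal/mol barrier above the minimum at the reactant end of the path, in electronic energy at ωB97M-V/def2-TZVP//B3LYP-D3(BJ)/def2-SVP in the gas phase.

How far has the breaking bond changed at the transition state? At the transition state the breaking bond stands at 57% of its change in bond order; under 40% counts as early and over 60% as late, so it is central; the per cent of the stretch measures something else, the place on the way. Along the path the bonds change in one stage.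

Beyond the transition state, C3-C6 is again the bond to look at. At 93% of the stretch of the path in which the bonds change, the electronic energy at B3LYP-D3(BJ)/def2-SVP in the gas phase is 16.9 kcal/mol above the minimum at the reactant end of the path, with C3-C6 at 2.42 Å (bond order 0.13).

From the point at 93% of that stretch the energy has 23.9 kcal/mol yet to fall to the minimum at the product end of the path. The step has a -7.0 kcal/mol reaction energy between the minima at the two ends of the path, in electronic energy at B3LYP-D3(BJ)/def2-SVP in the gas phase.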